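Which bonds have to be made and broken in `c1cc([C@@H:7]2[CH:4]=[CH:11][CH2:1][CH:9]=[CH:10]2)ccn1>>c1cc(-[c:7]2[cH:4][cH:11][cH:1][cH:9][cH:10]2)ccn1.[H][H]`, and what barrier does the step have?

The step drawn here, read from left to right, is a loss of dihydrogen from a cyclohexa-1,4-diene to an arene.

Start with the bonds. One bond forms, H7-H1, and two bonds break, H7-C7 and C1-H1. H7 stands on C7 and H1 stands on C1, and both of these carbons belong to the six-membered carbon ring of the reactant, `C1=CC(c2ccncc2)C=CC1`. All the other changes lie in that ring as well.

Now read the ring. Walking round it from C7, the atoms are C4, C11, C1, C9 and C10, and C10 is bonded back to C7. As drawn, the ring holds two double bonds, C4-C11 and C9-C10, and four single bonds, C7-C4, C11-C1, C1-C9 and C7-C10. C7 and C1 are the two saturated ring atoms, and each lies between the two double bonds: C7 is bonded to C4 and C10, C1 to C11 and C9.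

Next, what each of these two atoms carries. Besides H7, C7 bears a pyridine ring, joined through the pyridine carbon opposite the nitrogen. None of the bonds of the pyridine ring is among those that change. Besides H1, C1 bears one further hydrogen, which stays on it.

C7-C4, C7-C10, C11-C1 and C1-C9 each gain double-bond character. C4-C11 and C9-C10 go the other way, from the double bonds drawn in the reactant to arene bonds. What is new in the product, `[cH:1]1[cH:11][cH:4][c:7](-c2ccncc2)[cH:10][cH:9]1`, is a benzene ring: C7 bears the pyridine ring and no hydrogen, and C1 bears one hydrogen. H7 and H1 leave as dihydrogen, `[H][H]`.

B3LYP-D3(BJ)/def2-SVP, gas phase, for energies, geometries and harmonic frequencies alike; in this class one molecule passes through the saddle point, and both barriers count from the reactant at its lowest located minimum. The energy that vibrations keep at absolute zero, the zero-point energy, differs between starting point and saddle point: that difference is added. A correction of -5.0 kcal/mol leads from 45.3 kcal/mol in electronic energy to 40.3 kcal/mol with zero-point energy. 74 reactions of the class are counted: their median correction is -4.6 kcal/mol, and four of five run from -5.0 kcal/mol to -4.4 kcal/mol. A margin of 0.4 kcal/mol around the electronic barrier less 4.6 kcal/mol took in at least four in five of these reactions: keep it for a further reaction. What the median correction gives here, 40.7 kcal/mol, misses the computed 40.3 kcal/mol by 0.4 kcal/mol: inside the margin.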